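Which bonds have to be made and broken here, atom by atom? Take the reaction as drawn: `O=c1o[cH:7][cH:4][cH:3][cH:9]1.Fc1c(F)c(F)c([CH:1]=[CH2:2])c(F)c1F>>O=C1O[C@H:7]2[CH:4]=[CH:3][C@@H:9]1[CH2:2][C@H:1]2c1c(F)c(F)c(F)c(F)c1F`.

The step drawn here, read from left to right, is a Diels-Alder reaction of a 2-pyrone with an alkene.

Start with what has to be made. C9-C2 forms and C7-C1 forms, so two new carbon-carbon bonds join the partners. And what has to be broken? As drawn, the partners lose no bond outright, and every other change is a change of order.

How do you read the pyrone? One partner is a six-membered ring of five carbons and one oxygen, with a carbonyl group on the ring carbon next to that oxygen. Write it with double bonds at C9-C3 and C4-C7 and a single bond at C3-C4. Then C9-C3 drops to a single bond, C4-C7 drops to a single bond, and C3-C4 rises to a double bond. On the other partner, C2-C1 drops to a single bond.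

What sits at the reacting atoms? C9 carries one hydrogen and is joined to the carbonyl carbon of the ring's ester group. C7 carries one hydrogen and is joined to the ring oxygen. C3 and C4 each carry one hydrogen. On the alkene, C2 is a methylene end with two hydrogens. C1 carries one hydrogen and a pentafluorophenyl ring, with fluorine on both ring carbons next to the point of attachment and on the three beyond them.

Which end meets which? The methylene end C2 goes to C9, the carbon beside the carbonyl carbon. C1, with its pentafluorophenyl ring, goes to C7, the carbon on the ring oxygen.

What comes out? Walk round the atoms: C7, C4, C3, C9, C2 and C1 make a six-membered carbon ring, and its one double bond is C3-C4. The ester group stays whole and spans C7 and C9 as a bridge of two atoms, its oxygen on C7 and its carbonyl carbon on C9, so the product is bicyclic. C7, C9 and C1 are stereocentres as drawn.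

At B3LYP-D3(BJ)/def2-SVP in the gas phase: electronic energies, counted from the complex of the two partners; a bond's progress is the share made of its change in Wiberg bond order between the path's two ends.

This step's barrier is 24.4 kcal/mol and its reaction energy -14.2 kcal/mol.

The saddle point in numbers: C9-C2 2.11 Å (bond order 0.46) and C7-C1 2.27 Å (bond order 0.34).

42%: so far, on the mean, the two forming bonds have come at the saddle point; over 32 steps of the class, computed alike, the median is 40%, and the middle eight tenths run from 37% to 42%: this step lies at the upper edge of that span, within a point of its end.

Of these steps the half with a reaction energy of -13.6 kcal/mol or under has its saddle points at a median of 40%, the other half at 42%: in this class the bonds have come less far at the saddle points of the more downhill steps; this step is of the more downhill half.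

Three classes, computed alike and ordered by their median reaction energies, each with that median and, behind it, the median of how far the bonds have come at its saddle points: a 1,3-dipolar cycloaddition of an azomethine ylide to an alkyne, 123 steps: -67.2 kcal/mol, 21%; this step's class, 32 steps: -13.6 kcal/mol, 40%; a [1,7]-sigmatropic hydrogen shift, 167 steps: -1.8 kcal/mol, 49%.

In this step's class the bonds have come within 3 points of the class's median in eight of ten or more of the steps: so much to allow for on a next step of the class; less far the more downhill that next step is. B3LYP-D3(BJ)/def2-SVP puts this step's reaction energy too high: on the same geometries ωB97M-V/def2-TZVP gives -21.4 kcal/mol. At ωB97M-V/def2-TZVP the median reaction energy for this step's class would be about -21 kcal/mol in place of -13.6 kcal/mol.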